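What the forecaster could see was the structures, the bonds that change, the level and the medium. All the numbers of the calculation stayed hidden from it. The step as drawn is `C[C:3](Br)=[CH2:1].Fc1c(F)c(F)c([C:8](=[O:7])[O:4][OH:10])c(F)c1F>>C[C@@:3]1(Br)[CH2:1][O:10]1.Fc1c(F)c(F)c([C:8]([OH:7])=[O:4])c(F)c1F`. The step drawn here, read from left to right, is an epoxidation of an alkene by a peracid (the Prilezhaev reaction). Partner A is `[CH2:1]=[C:3](C)Br`, which bears C1 and C3, and partner B is `[O:7]=[C:8]([O:4][OH:10])c1c(F)c(F)c(F)c(F)c1F`, which bears O4, H10, O7, C8 and O10. C3 carries the bromine and a methyl group, while C1 is the terminal methylene carbon. Partner B carries a ring with five fluorine atoms. In the drawing C1-O10 and C3-O10 form, O10-O4 and O10-H10 break, and H10-O7 forms. In the same step the C1-C3 double bond drops to a single bond, O4-C8 rises to a double bond and C8-O7 drops to a single bond.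

The forecaster reasoned that the bromine on C3 would make the alkene less nucleophilic and raise the barrier. It thought that the methyl group on C3 would partly compensate. The forecaster argued that the perfluorinated ring should make partner B strongly electrophilic and lower the barrier. The forecaster inferred its barrier from the balance of these effects. It reasoned that O10 would bond more tightly to the terminal C1 because C3 is the more substituted carbon. The forecaster expected C3-O10 to stay the longer of the two new contacts. The transfer of H10 from O10 to O7 was expected to be advanced but incomplete at the transition state. The forecaster concluded that the transition state would be early, since the forming epoxide should release energy and pull the saddle point toward the reactants.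

The optimised structure has C1-O10 measuring 1.96 Å at the transition state, and the epoxide ends with C1-O10 measuring 1.44 Å at the product end of the path. At the other alkene carbon the saddle point has C3-O10 measuring 2.28 Å at the transition state. The forecast of 2.10 Å for C3-O10 was 0.18 Å too short. Around the migrating hydrogen the geometry shows O10-H10 measuring 1.00 Å and H10-O7 measuring 1.67 Å. Concerning the contact to O7, the forecast of 1.30 Å for H10-O7 was 0.37 Å too short. The peroxide link starts with O10-O4 measuring 1.42 Å at the reactant end of the path and reaches O10-O4 measuring 1.84 Å at the transition state.

Bond orders give the same structure in another measure. Bond orders are Wiberg bond orders in the IAO basis and charges are IAO charges, at B3LYP-D3(BJ)/def2-SVP. The bond order of C3-O10 at the transition state, 0.20, is smaller than that of C1-O10, 0.38, and the bond order of O10-O4 at the transition state, 0.50, is smaller than that of O10-H10, 0.73. Around C8 the saddle point has an O4-C8 bond order of 1.33 at the transition state and a C8-O7 bond order of 1.59, and the alkene carbons share a C1-C3 bond order of 1.50. O10-O4 has covered 48% of the way to its product bond order, and C1-O10 has covered 41% of the way to its product bond order. Among the remaining bonds, C3-O10 has covered 20% of the way to its product bond order, H10-O7 has covered 13% of the way to its product bond order, and O10-H10 has covered 8% of the way to its product bond order. On average the several forming and breaking bonds stand at 26% of their change in bond order. On where the saddle point stands along the path, the blind forecast that the transition state would be early holds: the transition state is early.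

The energies remain. What follows is electronic energy at ωB97M-V/def2-TZVP on geometries from B3LYP-D3(BJ)/def2-SVP in the gas phase wherever nothing else is named, with each barrier counted from the complex of the two partners. For the cost of reaching this geometry, the electronic distortion energy of partner A at B3LYP-D3(BJ)/def2-SVP in the gas phase, 2.0 kcal/mol, is smaller than that of partner B, 26.7 kcal/mol. Against that cost stands an electronic interaction energy of -16.9 kcal/mol between the two distorted partners at the transition state at B3LYP-D3(BJ)/def2-SVP in the gas phase. The step as a whole carries a reaction energy of -55.7 kcal/mol in electronic energy between the minima at the two ends of the path at ωB97M-V/def2-TZVP//B3LYP-D3(BJ)/def2-SVP in the gas phase. For the climb to the saddle point, the calculation has a barrier in electronic energy above the complex of the two partners at ωB97M-V/def2-TZVP//B3LYP-D3(BJ)/def2-SVP in the gas phase that comes to 27.0 kcal/mol. The blind forecast of 14.0 kcal/mol for the barrier in electronic energy above the complex of the two partners at ωB97M-V/def2-TZVP//B3LYP-D3(BJ)/def2-SVP in the gas phase was 13.0 kcal/mol too low.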